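What sits at the reacting atoms of `[CH:4]#[CH:3].C1CC1O[BH:8]OC1CC1>>C1CC1O[B:8](OC1CC1)[CH:4]=[CH2:3]`? You find two cyclopropyloxy groups on boron B8, each bound through its oxygen, next to the hydrogen H8. The step drawn here, read from left to right, is a hydroboration of an alkyne by a free monomeric borane, boron and hydrogen adding to one side over four centres.

What goes in on the left? You have two molecules there: acetylene, `[CH:4]#[CH:3]`, and the dialkoxyborane `C1CC1O[BH:8]OC1CC1`. Both carbons of acetylene are alike as drawn, each bearing one hydrogen of its own, so the labels C3 and C4 only tell you which end takes which atom. What comes out on the right? You have one molecule, `C1CC1O[B:8](OC1CC1)[CH:4]=[CH2:3]`, a vinyl group on boron, with C4 as the carbon attached to B8 and C3 as the terminal carbon. Which bonds are new on the product side? C4-B8 forms, joining one carbon of acetylene to boron, and C3-H8 forms, placing the hydrogen from boron on the other carbon. Which bond is gone? B8-H8 breaks. And between the two carbons? C4-C3 is drawn triple on the left and double on the right. What stands at each carbon on the right? C4 carries boron and its own hydrogen, and C3 carries two hydrogens, one of them the former H8.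

Throughout this class two molecules become one; the level is B3LYP-D3(BJ)/def2-SVP in the gas phase, for geometries and harmonic frequencies too; the two reaction energies told here are taken between the separate, relaxed molecules of the two sides, as the product side's energy less the reactant side's. The electronic reaction energy of this step, -53.9 kcal/mol, becomes -49.6 kcal/mol with zero-point energy: the correction amounts to +4.3 kcal/mol. Zero-point energy is what vibrations hold even at absolute zero; where two molecules join, part of their translation and rotation turns into new vibrations, which add to the product side's zero-point energy. Over 22,029 computed steps of every class in which two molecules become one (up to 28 non-hydrogen atoms), the middle one of the corrections is +4.5 kcal/mol; four in five stay between +3.4 kcal/mol and +5.6 kcal/mol; a step of an unknown class can go by this: add 4.5 kcal/mol to its electronic reaction energy, give or take 1.1 kcal/mol. That margin comes from the classes counted, most of them cycloadditions, and holds less often outside them. In this class by itself 104 steps are counted: a median correction of +4.4 kcal/mol, with four in five from +3.8 kcal/mol to +4.6 kcal/mol; the step told here stands inside that range. With the class known, add 4.4 kcal/mol to a further step's electronic reaction energy to get the one with zero-point energy, with a margin of 0.6 kcal/mol (how far that range reaches from its median); it is the correction's spread that the margin measures: how accurate the reaction energy is at this level is another matter. Here the rule by the count of molecules yields -49.4 kcal/mol and the calculation -49.6 kcal/mol: a gap of 0.2 kcal/mol, inside that rule's margin of 1.1 kcal/mol. By the class's rule the estimate is -53.9 kcal/mol plus 4.4 kcal/mol, or -49.5 kcal/mol: a gap of 0.1 kcal/mol to the computed -49.6 kcal/mol, inside that rule's margin of 0.6 kcal/mol; on this step the class's rule is the closer of the two.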